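`N#CC[C:3](CC#N)=[S+:8][O-:7].CC[C:2]#[C:1]C`

C3 carries two cyanomethyl groups and a double bond to S8, and S8 bears O7. The partner is an alkyne: C1 has a methyl group, C2 has an ethyl group, and a triple bond joins them. I write the step down: `N#CC[C:3](CC#N)=[S+:8][O-:7].CC[C:2]#[C:1]C>>CC[C:2]1=[C:1](C)[C:3](CC#N)(CC#N)[S:8][O:7]1`. The step drawn here, read from left to right, is a 1,3-dipolar cycloaddition of a sulfine (a thiocarbonyl oxide) to an alkyne.

I read the new bonds off the drawing. C3-C1 forms. O7-C2 forms. C3-S8 drops to a single bond. The product ring has five atoms: C3, C1, C2, O7 and S8.

How high is the climb? I begin with what a blind forecaster made of these structures. The forecaster reasoned that the cyanomethyl groups would make C3 somewhat electrophilic. It thought the alkyl groups would make the alkyne mildly nucleophilic. That polarity match should help. The forecaster argued that the stiff alkyne would have to bend considerably and that this would cost energy. It judged that the substituents on C3, C1 and C2 would raise the barrier further. It concluded that the barrier would be a compromise between the match and these penalties.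

Now the far end of the step. The forecaster reasoned that two strong sigma bonds would repay the loss of the weak carbon-sulfur pi bond and one alkyne pi bond. It expected the charge separation of the sulfine to be quenched as well. It thought the weak sulfur-oxygen single bond would take some of that gain back. It assumed the fully substituted ring carbon would take back a little too. It concluded that the step would be downhill overall.

Time for numbers. What follows is electronic energy at ωB97M-V/def2-TZVP on geometries from B3LYP-D3(BJ)/def2-SVP in the gas phase wherever nothing else is named, with each barrier counted from the separated molecules. The calculation gives a 21.4 kcal/mol barrier in electronic energy above the separated molecules at ωB97M-V/def2-TZVP//B3LYP-D3(BJ)/def2-SVP in the gas phase. As to the height, the blind forecast of 21.0 kcal/mol for the barrier in electronic energy above the separated molecules at ωB97M-V/def2-TZVP//B3LYP-D3(BJ)/def2-SVP in the gas phase lies 0.4 kcal/mol under the calculated value and counts as a hit.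

That is the bare electronic number, so I move on through the kinds of energy. Adding the vibrational zero point, I get a 22.5 kcal/mol barrier in electronic energy with zero-point energy above the separated molecules at ωB97M-V/def2-TZVP//B3LYP-D3(BJ)/def2-SVP in the gas phase. Enthalpy comes next, with a 21.8 kcal/mol barrier in enthalpy above the separated molecules at ωB97M-V/def2-TZVP//B3LYP-D3(BJ)/def2-SVP in the gas phase.

I pin down the next quantity in words. The free energy of activation is the difference in Gibbs energy between the saddle point and the starting molecules at a chosen temperature and standard state.

Here I find a 37.2 kcal/mol barrier in free energy (harmonic, 1 atm) above the separated molecules at ωB97M-V/def2-TZVP//B3LYP-D3(BJ)/def2-SVP in the gas phase. Treating the low modes separately leaves a 37.0 kcal/mol barrier in free energy (low modes after Grimme, 1 atm) above the separated molecules at ωB97M-V/def2-TZVP//B3LYP-D3(BJ)/def2-SVP in the gas phase. Changing the standard state, I note a 35.3 kcal/mol barrier in free energy (harmonic, 1 M) above the separated molecules at ωB97M-V/def2-TZVP//B3LYP-D3(BJ)/def2-SVP in the gas phase. Both changes at once give a 35.1 kcal/mol barrier in free energy (low modes after Grimme, 1 M) above the separated molecules at ωB97M-V/def2-TZVP//B3LYP-D3(BJ)/def2-SVP in the gas phase.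

Now I change the method. Keeping the structures of the saddle point and of the minima on both sides as B3LYP-D3(BJ)/def2-SVP gave them, the barrier in electronic energy above the separated molecules in the gas phase is 11.2 kcal/mol at B3LYP-D3(BJ)/def2-SVP, 18.8 kcal/mol at B3LYP-D3(BJ)/def2-TZVP, 15.9 kcal/mol at M06-2X/6-311+G(d,p), 24.5 kcal/mol at ωB97X-D/def2-TZVP and 21.4 kcal/mol at ωB97M-V/def2-TZVP. I take the differences one by one. Set against B3LYP-D3(BJ)/def2-SVP, B3LYP-D3(BJ)/def2-TZVP//B3LYP-D3(BJ)/def2-SVP raises the barrier, counted from the separated molecules, by 7.6 kcal/mol, both in electronic energy in the gas phase. Set against B3LYP-D3(BJ)/def2-SVP, M06-2X/6-311+G(d,p)//B3LYP-D3(BJ)/def2-SVP raises the barrier, counted from the separated molecules, by 4.7 kcal/mol, both in electronic energy in the gas phase. Set against B3LYP-D3(BJ)/def2-SVP, ωB97X-D/def2-TZVP//B3LYP-D3(BJ)/def2-SVP raises the barrier, counted from the separated molecules, by 13.2 kcal/mol, both in electronic energy in the gas phase.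

Last, I follow the step to its product. The path ends with a -46.8 kcal/mol reaction energy in electronic energy between the minima at the two ends of the path at ωB97M-V/def2-TZVP//B3LYP-D3(BJ)/def2-SVP in the gas phase. The starting method has a -54.3 kcal/mol reaction energy in electronic energy between the minima at the two ends of the path at B3LYP-D3(BJ)/def2-SVP in the gas phase. The calculation also yields a -53.4 kcal/mol reaction energy in electronic energy between the separate, relaxed molecules of the two sides at ωB97M-V/def2-TZVP//B3LYP-D3(BJ)/def2-SVP in the gas phase. The blind forecast of -38.0 kcal/mol for the reaction energy in electronic energy between the separate, relaxed molecules of the two sides at ωB97M-V/def2-TZVP//B3LYP-D3(BJ)/def2-SVP in the gas phase lies 15.4 kcal/mol over the calculated value.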